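The groups on the reacting atoms can be read from the drawn reaction, `[CH:7]#[N+:6][NH-:9].C/[CH:3]=[CH:8]/C1CCCC1>>C[C@H:3]1[NH:9][N:6]=[CH:7][C@@H:8]1C1CCCC1`. On the left, C7 carries one hydrogen and is triple-bonded to N6, which bears the positive formal charge; N9, next to N6, carries one hydrogen and the negative formal charge. In the second molecule, the double bond C8-C3 has a methyl group on C3 and a cyclopentyl group on C8. Two new bonds form, C7-C8 and N9-C3, and they close a ring of five atoms: C3, N9, N6, C7 and C8. C8-C3 drops to a single bond. C7-N6, triple on the left, is drawn double in the product, where C3 still bears the methyl group, C8 the cyclopentyl group and N9 its hydrogen. The step drawn here, read from left to right, is a 1,3-dipolar cycloaddition of a nitrile imine to an alkene.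

The saddle point of this step and the minima on both sides were optimised at B3LYP-D3(BJ)/def2-SVP, and at the saddle point the reacting atoms form a ring of five atoms. Every other level below is a single point on those geometries. How high does the barrier stand at each level? How far does the number differ from one level to the next, and what becomes of the reaction energy? Throughout, energies are given in electronic energy at B3LYP-D3(BJ)/def2-SVP in the gas phase and a barrier is counted from the separated molecules, unless something else is named.

The shifts come first, each counted from the geometry's own level. A change of basis set within one functional opens the series. From B3LYP-D3(BJ)/def2-SVP to B3LYP-D3(BJ)/6-31G(d)//B3LYP-D3(BJ)/def2-SVP the barrier, counted from the separated molecules, falls by 1.1 kcal/mol; both barriers are in electronic energy in the gas phase. The next single point uses another functional and another basis set. From B3LYP-D3(BJ)/def2-SVP to M06-2X/6-311+G(d,p)//B3LYP-D3(BJ)/def2-SVP the barrier, counted from the separated molecules, rises by 2.5 kcal/mol; both barriers are in electronic energy in the gas phase. A third single point again changes both. From B3LYP-D3(BJ)/def2-SVP to PBE0-D3(BJ)/def2-TZVP//B3LYP-D3(BJ)/def2-SVP the barrier, counted from the separated molecules, rises by 2.0 kcal/mol; both barriers are in electronic energy in the gas phase. The fourth keeps that basis set and takes another functional. From B3LYP-D3(BJ)/def2-SVP to ωB97M-V/def2-TZVP//B3LYP-D3(BJ)/def2-SVP the barrier, counted from the separated molecules, rises by 3.7 kcal/mol; both barriers are in electronic energy in the gas phase.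

Now the barriers themselves, in the same order behind the geometry's own level. On the geometries optimised at B3LYP-D3(BJ)/def2-SVP, the saddle point's and those of the minima on both sides, the barrier in electronic energy above the separated molecules in the gas phase comes to 6.5 kcal/mol at B3LYP-D3(BJ)/def2-SVP, 5.4 kcal/mol at B3LYP-D3(BJ)/6-31G(d), 9.0 kcal/mol at M06-2X/6-311+G(d,p), 8.5 kcal/mol at PBE0-D3(BJ)/def2-TZVP and 10.2 kcal/mol at ωB97M-V/def2-TZVP.

The two sides of the step remain to be compared. The geometry's own level gives a reaction energy of -62.6 kcal/mol at B3LYP-D3(BJ)/def2-SVP in the gas phase, in electronic energy, between the separate, relaxed molecules of the two sides. The single point with the other basis set comes to a reaction energy of -64.2 kcal/mol at B3LYP-D3(BJ)/6-31G(d)//B3LYP-D3(BJ)/def2-SVP in the gas phase, in electronic energy, between the separate, relaxed molecules of the two sides. Next stands a reaction energy of -68.3 kcal/mol at M06-2X/6-311+G(d,p)//B3LYP-D3(BJ)/def2-SVP in the gas phase, in electronic energy, between the separate, relaxed molecules of the two sides. The calculation further has a reaction energy of -66.6 kcal/mol at PBE0-D3(BJ)/def2-TZVP//B3LYP-D3(BJ)/def2-SVP in the gas phase, in electronic energy, between the separate, relaxed molecules of the two sides. The final single point yields a reaction energy of -67.9 kcal/mol at ωB97M-V/def2-TZVP//B3LYP-D3(BJ)/def2-SVP in the gas phase, in electronic energy, between the separate, relaxed molecules of the two sides.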